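The bonds to be made can be read off `O=C1CC[N+:6](=[CH2:1])[N-:3]1.C1CC1[N:9]=[CH2:2]>>O=C1CC[N:6]2[CH2:1][N:9](C3CC3)[CH2:2][N:3]12`: C1-N9 forms, and N3-C2 forms. In the same step, C1-N6 drops to a single bond and N9-C2 drops to a single bond. As drawn, from left to right, this step is a 1,3-dipolar cycloaddition of an azomethine imine to an imine.

In the cyclic reactant, N6 carries the positive formal charge and N3 the negative one, and C1 is a methylene end on N6. In the imine, N9 bears the cyclopropyl group and C2 is the methylene end. On the product side, N6, C1, N9, C2 and N3 make up a new five-membered ring, which shares N6 and N3 with the ring that carries the carbonyl group.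

The saddle point and the minima on both sides were optimised at B3LYP-D3(BJ)/def2-SVP, and the transition state found there is exo. Every other level discussed below is a single point on those geometries. Two questions stay open: how far does each single point stand from the geometry's own level, and how high is the barrier at each of them? What follows is electronic energy at B3LYP-D3(BJ)/def2-SVP in the gas phase wherever nothing else is named, with each barrier counted from the separated molecules.

The series of shifts opens with a single point on a different basis set. There, going from B3LYP-D3(BJ)/def2-SVP to B3LYP/6-31G(d)//B3LYP-D3(BJ)/def2-SVP, in electronic energy in the gas phase, raises the barrier, counted from the separated molecules, by 8.3 kcal/mol (this shift includes the effect of dropping the dispersion correction). With that basis set kept and the functional exchanged, going from B3LYP-D3(BJ)/def2-SVP to M06-2X/6-31G(d)//B3LYP-D3(BJ)/def2-SVP, in electronic energy in the gas phase, moves the barrier, counted from the separated molecules, by 0.3 kcal/mol, which counts as about the same. With that functional kept and the basis set exchanged, going from B3LYP-D3(BJ)/def2-SVP to M06-2X/def2-TZVP//B3LYP-D3(BJ)/def2-SVP, in electronic energy in the gas phase, raises the barrier, counted from the separated molecules, by 3.5 kcal/mol. Two levels remain on that same basis set, each with a functional of its own. For the first of them, going from B3LYP-D3(BJ)/def2-SVP to PBE0-D3(BJ)/def2-TZVP//B3LYP-D3(BJ)/def2-SVP, in electronic energy in the gas phase, raises the barrier, counted from the separated molecules, by 1.3 kcal/mol. For the second, going from B3LYP-D3(BJ)/def2-SVP to ωB97M-V/def2-TZVP//B3LYP-D3(BJ)/def2-SVP, in electronic energy in the gas phase, raises the barrier, counted from the separated molecules, by 2.5 kcal/mol.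

Those are differences, and the barriers themselves remain to be stated. In the calculation, the barrier in electronic energy above the separated molecules in the gas phase, always with the saddle point and the minima on both sides as optimised at B3LYP-D3(BJ)/def2-SVP, comes to 9.0 kcal/mol at B3LYP-D3(BJ)/def2-SVP, 17.3 kcal/mol at B3LYP/6-31G(d), 8.7 kcal/mol at M06-2X/6-31G(d), 12.5 kcal/mol at M06-2X/def2-TZVP, 10.3 kcal/mol at PBE0-D3(BJ)/def2-TZVP and 11.5 kcal/mol at ωB97M-V/def2-TZVP.

What separates the two sides of the step is taken in the same order of levels. The series opens with a reaction energy of -32.5 kcal/mol in electronic energy between the separate, relaxed molecules of the two sides at B3LYP-D3(BJ)/def2-SVP in the gas phase. Next comes a reaction energy of -22.9 kcal/mol in electronic energy between the separate, relaxed molecules of the two sides at B3LYP/6-31G(d)//B3LYP-D3(BJ)/def2-SVP in the gas phase, and then a reaction energy of -39.3 kcal/mol in electronic energy between the separate, relaxed molecules of the two sides at M06-2X/6-31G(d)//B3LYP-D3(BJ)/def2-SVP in the gas phase. The calculation continues with a reaction energy of -33.5 kcal/mol in electronic energy between the separate, relaxed molecules of the two sides at M06-2X/def2-TZVP//B3LYP-D3(BJ)/def2-SVP in the gas phase. The series closes with a reaction energy of -34.5 kcal/mol in electronic energy between the separate, relaxed molecules of the two sides at PBE0-D3(BJ)/def2-TZVP//B3LYP-D3(BJ)/def2-SVP in the gas phase, and then a reaction energy of -35.8 kcal/mol in electronic energy between the separate, relaxed molecules of the two sides at ωB97M-V/def2-TZVP//B3LYP-D3(BJ)/def2-SVP in the gas phase.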